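In `CCC[C:9]#[N+:2][S-:5].C[C:4](C=O)=[CH2:1]>>CCC[C:9]1=[N:2][S:5][C@@:4](C)(C=O)[CH2:1]1`, two bonds have to be made, C9-C1 and S5-C4. As drawn, from left to right, this step is a 1,3-dipolar cycloaddition of a nitrile sulfide to an alkene. On the left stands the nitrile sulfide, a chain of C9, N2 and S5, with C9 triply bonded to N2, a formal positive charge on N2, a formal negative charge on S5, and a propyl group on C9. Its partner is an alkene in which C1, a methylene end, is doubly bonded to C4, and C4 carries a methyl group and a formyl group. On the right stands one neutral molecule, a five-membered ring of three carbons, one nitrogen and one sulfur. The ring runs from C9 through N2, S5 and C4 to C1 and back to C9. No atom leaves either partner, and no bond is gone outright. C1-C4 drops to a single bond. C9-N2, triple on the left, is drawn double on the right, and the formal charges on N2 and S5 are gone. C4 bears S5, C1, the methyl group and the formyl group, four different substituents, and the product is drawn with that centre in one configuration. Electronic energies in the gas phase are used throughout; reaction energies are differences between the separate, relaxed molecules of the two sides; the two levels differ in how the energy is computed, not in the structures: the geometries are those of B3LYP-D3(BJ)/def2-SVP. This step's reaction energy is -32.1 kcal/mol at B3LYP/def2-SVP and -42.0 kcal/mol at B3LYP-D3(BJ)/def2-SVP: a shift of -9.9 kcal/mol. For this class (792 counted steps), the same change of level shifts the reaction energy by -10.1 kcal/mol in the median, by -11.9 kcal/mol to -8.1 kcal/mol in eight of ten; among those counted, this step lies inside that span. Given a further step of the class, the reaction energy at B3LYP-D3(BJ)/def2-SVP is estimated as the one at B3LYP/def2-SVP less 10.1 kcal/mol, give or take 2.0 kcal/mol, as far as that span reaches from the median; that margin is on the change of level alone. This step by the rule: -32.1 kcal/mol less 10.1 kcal/mol comes to -42.2 kcal/mol, where B3LYP-D3(BJ)/def2-SVP gives -42.0 kcal/mol; the difference, 0.2 kcal/mol, is inside the margin.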